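The bonds to make and to break, named by their atom labels, can be read off the reaction as drawn: `CC(=O)[N-:7][N+:3](C)=[CH2:1].NC(=O)[CH:5]=[CH2:4]>>CC(=O)[N:7]1[N:3](C)[CH2:1][CH2:4][C@H:5]1C(N)=O`. The step drawn here, read from left to right, is a 1,3-dipolar cycloaddition of an azomethine imine to an alkene. C1-C4 forms, joining the two molecules at one end, and N7-C5 forms, joining them at the other. No drawn bond is lost outright. In the azomethine imine `[CH2:1]=[N+:3](C)[N-:7]C(C)=O`, C1 is a methylene carbon double-bonded to N3; N3 carries the formal positive charge and a methyl group; N7, bonded to N3, carries the formal negative charge and an acetyl group. In the alkene `[CH2:4]=[CH:5]C(N)=O`, C4 is the methylene end of the double bond, and C5, the other end, carries one hydrogen and the carbamoyl group. On the product side, C1-N3 drops to a single bond and C4-C5 drops to a single bond. The product `CC(=O)[N:7]1[C@H:5](C(N)=O)[CH2:4][CH2:1][N:3]1C` carries no formal charges and holds a five-membered ring of two nitrogens and three carbons. C5 is a stereocentre in the product, drawn with one fixed configuration. Each reaction energy is taken between the separate, relaxed molecules of the two sides; the geometries come from B3LYP-D3(BJ)/def2-SVP and stay the same at both levels; electronic energies in the gas phase are used throughout. From B3LYP-D3(BJ)/def2-SVP to ωB97M-V/def2-TZVP this step's reaction energy goes from -55.3 kcal/mol to -55.6 kcal/mol; that is a shift of -0.3 kcal/mol. Among the 238 steps counted for this class, the same change of level shifts the reaction energy by -1.9 kcal/mol in the median, by -2.9 kcal/mol to -0.7 kcal/mol in eight of ten; this step is among those counted and lies over that span. With a further step of this class in hand, its reaction energy at B3LYP-D3(BJ)/def2-SVP less 1.9 kcal/mol stands for the one at ωB97M-V/def2-TZVP, allowing 1.2 kcal/mol (how far the span above reaches from its median); it is the shift's spread that the margin measures: how near either level comes to the true value is another matter. Applied to this step, the rule turns -55.3 kcal/mol into -57.2 kcal/mol (less 1.9 kcal/mol); the value computed at ωB97M-V/def2-TZVP is -55.6 kcal/mol; the difference, 1.6 kcal/mol, is outside the margin.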